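Which bonds have to be made and broken in `O=[N+]([O-])[CH2:2]/[CH:9]=[CH:1]\[CH:7]=[CH2:6]>>O=[N+]([O-])/[CH:2]=[CH:9]/[CH:1]=[CH:7]\[CH3:6]`? H2-C6 forms and H2-C2 breaks. These are the only two bonds made or broken, and the atom they share is the hydrogen H2. The step drawn here, read from left to right, is a [1,5]-sigmatropic hydrogen shift.

What is the reactant? `[CH2:6]=[CH:7]/[CH:1]=[CH:9]\[CH2:2][N+](=O)[O-]` is an open chain of five carbons, linked in the order C2, C9, C1, C7, C6. C2 is a saturated carbon: it bears a nitro group, H2, a second hydrogen and C9. Two carbon-carbon double bonds stand in the chain, C9-C1 and C7-C6, joined by the single bond C1-C7. C9-C1 is drawn cis, with C2 and C7 on the same side of it. C6 is a methylene end with two hydrogens.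

What stands between the two carbons that exchange H2? C2 and C6 sit at the two ends of the chain, linked through C9, C1 and C7. The nitro group on C2 is the chain's one substituent, and its nitrogen and two oxygens change no bond in this step.

What happens to the carbon-carbon bonds? C2-C9 rises to a double bond and C9-C1 drops to a single bond. C1-C7 rises to a double bond and C7-C6 drops to a single bond.

What do the reacting atoms bear in `[CH3:6]/[CH:7]=[CH:1]\[CH:9]=[CH:2]\[N+](=O)[O-]`? C2 bears the nitro group and one hydrogen, and C6 is now a methyl carbon with the former H2 among its three hydrogens. C2-C9 is drawn trans, with the nitro group and C1 on opposite sides. C1-C7 is drawn cis, with C9 and C6 on the same side.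

Barriers from the reactant at its lowest located minimum, in electronic energy, in the gas phase, on geometries optimised at B3LYP-D3(BJ)/def2-SVP. The barrier of this step: 35.1 kcal/mol at M06-2X/def2-TZVP; 35.2 kcal/mol at ωB97M-V/def2-TZVP; the move, +0.1 kcal/mol. The class's own record, 502 steps computed alike: a median move of +0.2 kcal/mol, eight of ten from -0.4 kcal/mol to +1.0 kcal/mol: this step lies inside that span. A small median move, +0.2 kcal/mol: on a next step of this class computed alike allow for 0.8 kcal/mol around the barrier at M06-2X/def2-TZVP with the median added: so near the sum came to the barrier at ωB97M-V/def2-TZVP in eight of ten or more of these steps. For this step the sum is 35.3 kcal/mol and the barrier at ωB97M-V/def2-TZVP 35.2 kcal/mol: 0.1 kcal/mol apart, within the allowance.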